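On the left of `C/[N+:2]([O-:6])=[CH:1]/c1ccc(Cl)cc1.C/[CH:5]=[CH:9]\C=O>>C[N:2]1[O:6][C@@H:5](C)[C@@H:9](C=O)[C@@H:1]1c1ccc(Cl)cc1`, C1 bears a chlorophenyl group and is doubly bonded to N2, which carries a methyl group, a formal positive charge and O6 with its formal negative charge. In the other molecule, C5 bears a methyl group, C9 bears a formyl group, and the two carbons share a double bond. Two bonds form, C1-C9 and O6-C5, closing a five-membered ring of C1, N2, O6, C5 and C9. C1-N2 drops to a single bond, and C9-C5 drops to a single bond. The step drawn here, read from left to right, is a 1,3-dipolar cycloaddition of a nitrone to an alkene.

The forecaster reasoned that the chlorophenyl group on C1 would conjugate with the dipole and lower its reactivity slightly. It expected the methyl group on C5 to add some hindrance at the oxygen end. The forecaster expected a net release of energy because two pi bonds would become two sigma bonds and the nitrone would lose its charge separation. It expected the lost conjugation of the double bond with the formyl group and the cost of the new ring to offset part of that release.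

At the transition state the reacting atoms form a ring of five atoms, in an endo arrangement, with the formyl group s-cis to the reacting C9-C5 double bond. How high does that saddle point lie? Unless something else is named, an energy here is an electronic energy at ωB97M-V/def2-TZVP on geometries from B3LYP-D3(BJ)/def2-SVP in the gas phase and a barrier is counted from the separated molecules. The calculation finds a barrier of 9.0 kcal/mol at ωB97M-V/def2-TZVP//B3LYP-D3(BJ)/def2-SVP in the gas phase, in electronic energy, above the separated molecules. On the height of the climb, the blind forecast of 14.0 kcal/mol for the barrier in electronic energy above the separated molecules at ωB97M-V/def2-TZVP//B3LYP-D3(BJ)/def2-SVP in the gas phase turned out 5.0 kcal/mol too high.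

That value is one of several for the same saddle point. Adding zero-point energy brings a barrier of 10.5 kcal/mol at ωB97M-V/def2-TZVP//B3LYP-D3(BJ)/def2-SVP in the gas phase, in electronic energy with zero-point energy, above the separated molecules. In enthalpy the count stands at a barrier of 9.9 kcal/mol at ωB97M-V/def2-TZVP//B3LYP-D3(BJ)/def2-SVP in the gas phase, in enthalpy, above the separated molecules. The quantity that enters the rate constant of a step is the thermally weighted gap between the saddle point and the starting state. In these terms the climb comes to a barrier of 24.1 kcal/mol at ωB97M-V/def2-TZVP//B3LYP-D3(BJ)/def2-SVP in the gas phase, in free energy (harmonic, 1 atm), above the separated molecules. Treating the low modes apart gives a barrier of 24.7 kcal/mol at ωB97M-V/def2-TZVP//B3LYP-D3(BJ)/def2-SVP in the gas phase, in free energy (low modes after Grimme, 1 atm), above the separated molecules. A change of standard state gives a barrier of 22.2 kcal/mol at ωB97M-V/def2-TZVP//B3LYP-D3(BJ)/def2-SVP in the gas phase, in free energy (harmonic, 1 M), above the separated molecules. With both treatments in place, the value is a barrier of 22.8 kcal/mol at ωB97M-V/def2-TZVP//B3LYP-D3(BJ)/def2-SVP in the gas phase, in free energy (low modes after Grimme, 1 M), above the separated molecules.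

The count can also start elsewhere, at the complex of the two partners, the minimum at the reactant end of the path. From there the calculation has a barrier of 17.1 kcal/mol at ωB97M-V/def2-TZVP//B3LYP-D3(BJ)/def2-SVP in the gas phase, in electronic energy, above the complex of the two partners. The same start yields a barrier of 19.2 kcal/mol at ωB97M-V/def2-TZVP//B3LYP-D3(BJ)/def2-SVP in the gas phase, in free energy (low modes after Grimme, 1 atm), above the complex of the two partners. Counted from the complex of the two partners the barrier in electronic energy at B3LYP-D3(BJ)/def2-SVP in the gas phase is 11.0 kcal/mol higher than counted from the separated molecules. The depth of the complex is no sharp number here: in a double-zeta basis close partners borrow each other's basis functions, and that lowers both the complex and the transition state by a few kcal/mol against the separated molecules.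

Now to where the step leads. The path shows a -19.7 kcal/mol reaction energy at ωB97M-V/def2-TZVP//B3LYP-D3(BJ)/def2-SVP in the gas phase, in electronic energy, between the minima at the two ends of the path. The smaller basis gives a -8.8 kcal/mol reaction energy at B3LYP-D3(BJ)/def2-SVP in the gas phase, in electronic energy, between the minima at the two ends of the path. The separated species show a -31.9 kcal/mol reaction energy at ωB97M-V/def2-TZVP//B3LYP-D3(BJ)/def2-SVP in the gas phase, in electronic energy, between the separate, relaxed molecules of the two sides. The blind forecast of -25.0 kcal/mol for the reaction energy in electronic energy between the separate, relaxed molecules of the two sides at ωB97M-V/def2-TZVP//B3LYP-D3(BJ)/def2-SVP in the gas phase turned out 6.9 kcal/mol too high.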